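A ring of six atoms at the saddle point: that is where I start. I write the step down: `[H]/[N:2]=[CH:8]\C.C[CH:5](C)[CH2:4][OH:3]>>C[CH:8]([NH2:2])[CH:5](C)C.[O:3]=[CH2:4]`. Now I walk the ring: N2, C8, C5, C4, O3, H3, and back to N2. I read the bonds off the drawing, one at a time. C5-C8 forms, a new carbon-carbon bond. H3-N2 forms as well. H3 leaves O3 and lands on N2. That means O3-H3 breaks. C5-C4 breaks too. C4-O3 rises to a double bond, and I have `C=O` as one product. C8-N2 drops to a single bond, and I have `CC(C)C(C)N` as the other.

That settles the bonds. Now the open questions. How high is the saddle point? What does the reaction energy come to? How far does each number differ from level to level?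

I fix the geometries next. The saddle point and the minima on both sides were optimised at B3LYP-D3(BJ)/def2-SVP. Every other level here is a single point on those geometries.

I need a convention before any energy: barriers are counted from the separated molecules; unless something else is named they are given in electronic energy, in the gas phase, at B3LYP-D3(BJ)/def2-SVP. The calculation gives a 59.6 kcal/mol barrier in electronic energy above the separated molecules at B3LYP-D3(BJ)/def2-SVP in the gas phase. For the two sides I take a reaction energy in electronic energy between the separate, relaxed molecules of the two sides at B3LYP-D3(BJ)/def2-SVP in the gas phase that comes to -0.3 kcal/mol.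

I keep the basis set and turn to the next level, B3LYP/def2-SVP. Here I find a 67.4 kcal/mol barrier in electronic energy above the separated molecules at B3LYP/def2-SVP//B3LYP-D3(BJ)/def2-SVP in the gas phase. The two sides stand at a reaction energy in electronic energy between the separate, relaxed molecules of the two sides at B3LYP/def2-SVP//B3LYP-D3(BJ)/def2-SVP in the gas phase that comes to 1.9 kcal/mol. I note the shift: in electronic energy in the gas phase, the change from B3LYP-D3(BJ)/def2-SVP to B3LYP/def2-SVP//B3LYP-D3(BJ)/def2-SVP raises the barrier, counted from the separated molecules, by 7.8 kcal/mol.

Now I change functional and basis set at once, with M06-2X/def2-TZVP. I get a 72.8 kcal/mol barrier in electronic energy above the separated molecules at M06-2X/def2-TZVP//B3LYP-D3(BJ)/def2-SVP in the gas phase. For the two sides I write down a reaction energy in electronic energy between the separate, relaxed molecules of the two sides at M06-2X/def2-TZVP//B3LYP-D3(BJ)/def2-SVP in the gas phase that comes to 1.8 kcal/mol. I note this shift too: in electronic energy in the gas phase, the change from B3LYP-D3(BJ)/def2-SVP to M06-2X/def2-TZVP//B3LYP-D3(BJ)/def2-SVP raises the barrier, counted from the separated molecules, by 13.2 kcal/mol.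

One level remains, ωB97M-V/def2-TZVP. The saddle point now comes out with a 73.6 kcal/mol barrier in electronic energy above the separated molecules at ωB97M-V/def2-TZVP//B3LYP-D3(BJ)/def2-SVP in the gas phase. The two sides give a reaction energy in electronic energy between the separate, relaxed molecules of the two sides at ωB97M-V/def2-TZVP//B3LYP-D3(BJ)/def2-SVP in the gas phase that comes to 0.7 kcal/mol. I close the list with the last shift: in electronic energy in the gas phase, the change from B3LYP-D3(BJ)/def2-SVP to ωB97M-V/def2-TZVP//B3LYP-D3(BJ)/def2-SVP raises the barrier, counted from the separated molecules, by 14.0 kcal/mol.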